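Which bonds of this ring change when it gives up carbon monoxide, and what stands on the other side of the arrow?

Begin with the groups around the reacting atoms, as the drawing has them: `O=C(C(F)(F)F)[C:8]1=[C:6](c2ccccc2)[O:4][C:3](=[O:9])[C:10]1=[O:1]>>[O+:9]#[C-:3].O=C(C(F)(F)F)[C:8]([C:6](c1ccccc1)=[O:4])=[C:10]=[O:1]`. The step drawn here, read from left to right, is a loss of carbon monoxide from a furan-2,3-dione to an alpha-oxoketene.

C8 bears a trifluoroacetyl group, and its double bond runs to C6, which bears a phenyl group. C8 also has a single bond to C10, a carbonyl carbon with its oxygen O1. C10 is bonded to C3, a second carbonyl carbon with its oxygen O9, and C3 is bonded to O4, the oxygen that links it to C6. The reactant's ring is five-membered, with four carbons and one oxygen.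

The product side holds two molecules. One is carbon monoxide, made up of C3 and O9, drawn with a triple bond between them. The other is an open chain in which C8 is joined to three carbons: C10, C6 and the carbonyl carbon of the trifluoroacetyl group. C10 and O1 form the ketene end of this chain, while C6, O4 and the phenyl group make up a benzoyl group.

Two bonds break, O4-C3 and C3-C10, and both end at C3. The drawing shows no bond between atoms that are unbonded in the reactant. C8-C6 drops to a single bond. C10-C8 rises to a double bond. O4-C6 rises to a double bond.

One set of geometries, optimised at B3LYP-D3(BJ)/def2-SVP, serves both levels; by reaction energy is meant the difference between the separate, relaxed molecules of the two sides; the comparison is of electronic energies in the gas phase. At B3LYP-D3(BJ)/def2-SVP this step's reaction energy is 21.0 kcal/mol; at ωB97M-V/def2-TZVP it is 11.0 kcal/mol: the reaction energy shifts by -10.0 kcal/mol. In this class, with 350 steps counted, the median shift is -8.0 kcal/mol and eight of ten fall between -8.7 kcal/mol and -6.3 kcal/mol; among those counted, this step lies under that span. As to a further step of the class, the reaction energy at ωB97M-V/def2-TZVP is estimated as the one at B3LYP-D3(BJ)/def2-SVP less 8.0 kcal/mol, give or take 1.7 kcal/mol, that span's farthest reach from its median; what the margin covers is the shift's spread among the counted steps, not the error of either level. On this step: 21.0 kcal/mol less 8.0 kcal/mol gives 13.0 kcal/mol; the calculation at ωB97M-V/def2-TZVP has 11.0 kcal/mol, 2.0 kcal/mol away, outside the margin.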